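`[O:6]=[CH2:8].C[C:5]1([NH2:3])CC[CH2:7]1`

Six reacting atoms make up the ring at the saddle point of this step, N3, C5, C7, C8, O6 and H3, and the step as drawn is `[O:6]=[CH2:8].C[C:5]1([NH2:3])CC[CH2:7]1>>[H]/[N:3]=[C:5](/C)CC[CH2:7][CH2:8][OH:6]`.

Reading the left side first: the carbonyl compound `C=O` meets the amine `C[C:5]1([NH2:3])CC[CH2:7]1`, a four-membered carbon ring whose C5 carries a methyl group and the amino nitrogen N3. The right side, `[H]/[N:3]=[C:5](/C)CC[CH2:7][CH2:8][OH:6]`, is an open chain with N3 on C5 at one end and a hydroxyl group at the other. So the ring has opened.

Going through the bonds: C7-C5 breaks and C8-C7 forms, which moves the ring's methylene end C7 onto the carbonyl carbon C8. N3-H3 breaks and O6-H3 forms, handing H3 from nitrogen to oxygen. C5-N3 rises to a double bond and C8-O6 drops to a single bond.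

The saddle point and the minima on both sides were optimised at B3LYP-D3(BJ)/def2-SVP in the gas phase. The other two levels here are single points on those geometries.

Two things stay open. How high is the saddle point at the level that located it? And what does each single point give for these same structures?

Unless something else is named, an energy here is an electronic energy at B3LYP-D3(BJ)/def2-SVP in the gas phase, and a barrier is counted from the separated molecules. For this step, the optimisation level itself gives a barrier of 30.9 kcal/mol in electronic energy above the separated molecules at B3LYP-D3(BJ)/def2-SVP in the gas phase.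

Now the first single point, where the calculation gives a barrier of 40.7 kcal/mol in electronic energy above the separated molecules at M06-2X/def2-TZVP//B3LYP-D3(BJ)/def2-SVP in the gas phase. Going from B3LYP-D3(BJ)/def2-SVP to M06-2X/def2-TZVP//B3LYP-D3(BJ)/def2-SVP, in electronic energy in the gas phase, raises the barrier, counted from the separated molecules, by 9.8 kcal/mol.

On to the second single point, which comes out with a barrier of 41.6 kcal/mol in electronic energy above the separated molecules at ωB97M-V/def2-TZVP//B3LYP-D3(BJ)/def2-SVP in the gas phase. Going from B3LYP-D3(BJ)/def2-SVP to ωB97M-V/def2-TZVP//B3LYP-D3(BJ)/def2-SVP, in electronic energy in the gas phase, raises the barrier, counted from the separated molecules, by 10.8 kcal/mol.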